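In `C[BH-:9](C)[O+:2]=[CH:5]c1cccc(F)c1>>C[B:9](C)[O:2][CH2:5]c1cccc(F)c1`, H9-C5 forms. In the same step B9-H9 breaks. One bond forms and one breaks as drawn, and the hydrogen atom H9 belongs to both of them.

As drawn, from left to right, this step is a hydride shift from boron to carbon in the Lewis adduct of a borane and a carbonyl compound.

The reactant `C[BH-:9](C)[O+:2]=[CH:5]c1cccc(F)c1` is a single species with formal charges on two neighbouring atoms: B9 carries the negative charge and O2 the positive one. Its borane part is dimethylborane, and its carbonyl part is meta-fluorobenzaldehyde. B9 has four neighbours: two methyl groups, H9 and O2. O2 has two neighbours, B9 and C5, and its bond to C5 is drawn double. C5 has three neighbours: O2, a hydrogen atom of its own and a carbon atom of the aryl ring. That ring bears one substituent besides C5, a fluorine atom in the meta position. The fluorine stands neither on a reacting atom nor on an atom next to one.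

The product `C[B:9](C)[O:2][CH2:5]c1cccc(F)c1` carries no formal charge on any atom. B9 now has three neighbours, the two methyl groups and O2. C5 has four: O2, the aryl ring, its original hydrogen atom and the former H9. C5 has thereby become a methylene carbon between O2 and the ring.

Two further bonds belong to the account. C5-O2 drops to a single bond. B9-O2 is drawn as a single bond in both structures. O2 stays bonded to B9 and to C5 on both sides of the arrow, and H9 passes from B9 to C5, two atoms with O2 as their common neighbour. The bonds within the methyl groups and the aryl ring stay as drawn. The groups at the reacting atoms are therefore two methyl groups at the boron end and, at the carbon end, a hydrogen atom and the meta-fluorophenyl group. The two drawings give the ends of the step, and the path between them runs from the adduct to the neutral boron compound.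

How far a bond has come means the share that it has made of its change in Wiberg bond order between the path's two ends; energies are electronic, at B3LYP-D3(BJ)/def2-SVP, in the gas phase, counted from the minimum at the reactant end of the path. 12.7 kcal/mol is the barrier, -40.6 kcal/mol the reaction energy. At the saddle point H9-C5 measures 1.95 Å (bond order 0.10) and B9-H9 measures 1.26 Å (bond order 0.78). On the mean the two forming and breaking bonds have come 14% of their way at the saddle point; the 85 steps of its class computed alike show a median of 10%, eight of ten between 4% and 14%: this step lies at the upper edge of that span, within a point of its end. These steps split at their median reaction energy, -37.5 kcal/mol: the more downhill half has its saddle points at a median of 12%, the other half at 10%: 2 points apart, the more downhill half the further along, but step by step the tie is weak (a correlation of -0.16 between reaction energy and progress; short of -0.50): in this class the two halves do not part clearly; this step is of the more downhill half. Over 116 classes computed alike the classes' saddle points lie at a median of 27% in the most downhill third of the classes, by their median reaction energies (-107.7 kcal/mol to -31.9 kcal/mol), of 40% in the middle third and of 51% in the third at the uphill end (-6.0 kcal/mol to +37.8 kcal/mol); this step's class, at -37.5 kcal/mol, stands in the first third; for related steps textbooks know this direction, the more downhill the earlier the saddle point, as the Hammond postulate; inside this step's own class, as said, the halves do not show it. Eight of ten or more of the steps of this step's class keep within 6 points of its median; allow for as much on a next step of the class.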